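`[H]/[N:7]=[CH:4]/C.N[CH:6]=[O:9]`

Which bonds have to be made and which have to drop to single bonds among C4, N7, C6 and O9 in the step `[H]/[N:7]=[CH:4]/C.N[CH:6]=[O:9]>>C[CH:4]1[O:9][CH:6](N)[NH:7]1`?

The bonds that change in this step: a carbon-nitrogen bond forms, a carbon-oxygen bond forms, a carbon-nitrogen double bond becomes a single bond and a carbon-oxygen double bond becomes a single bond; the members of its class, steps that start from two molecules, drawn from a public data set and recomputed here, share this pattern. In the steps of one class the same bonds change and the same ones share an atom; the members have at most 9 non-hydrogen atoms.

The first molecule, ethanimine, carries a double bond between C4 and N7: C4 bears a methyl group and a hydrogen, and N7 bears one hydrogen. The second, formamide, carries a double bond between C6 and O9: C6 bears an amino group and a hydrogen, and O9 bears nothing further. The imine nitrogen N7 joins the carbonyl carbon C6, and the new bond N7-C6 forms. The carbonyl oxygen O9 joins the imine carbon C4, and the new bond C4-O9 forms. C4-N7 drops to a single bond, and C6-O9 drops to a single bond. At the saddle point the reacting atoms C4, N7, C6 and O9 form a ring of four atoms. New in the product `C[CH:4]1[NH:7][CH:6](N)[O:9]1` is a four-membered ring in which the two carbons are joined through one oxygen and one nitrogen. The methyl group stands on C4 and the amino group on C6, and each of these two carbons now bears both O9 and N7.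

Electronic energies in the gas phase, barriers from the separated molecules; both levels on geometries from B3LYP-D3(BJ)/def2-SVP. -3.9 kcal/mol: by so much this step's barrier moves from B3LYP/def2-SVP, 48.3 kcal/mol, to B3LYP-D3(BJ)/def2-SVP, 44.4 kcal/mol. For that change the class's median is -4.7 kcal/mol over 88 steps computed alike; eight of ten lie between -5.9 kcal/mol and -3.9 kcal/mol; this step lies at the upper edge of that span. For a next step computed alike expect the barrier at B3LYP-D3(BJ)/def2-SVP within 1.2 kcal/mol of its barrier at B3LYP/def2-SVP plus the class's median: it held in eight of ten or more of these steps. Taken as it is, this step's barrier at B3LYP/def2-SVP misses the one at B3LYP-D3(BJ)/def2-SVP by 3.9 kcal/mol; once the median is added the distance is 0.8 kcal/mol (the sum: 43.6 kcal/mol): within the allowance. The 88 steps counted include this step.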